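I start with the drawing. The step as drawn is `Clc1cccc(/[CH:7]=[S+:8]/[O-:5])c1.CS[CH:9]=[CH2:2]>>CS[C@@H:9]1[C@@H:7](c2cccc(Cl)c2)[S:8][O:5][CH2:2]1`. C7 carries a hydrogen and a chlorophenyl ring with its chlorine meta. C7 is double-bonded to S8, and S8 carries O5. On the alkene, C9 carries the methylthio group and C2 is the methylene end. I commit to the bonds: C7-C9 forms and O5-C2 forms. C7-S8 drops to a single bond, and so does C9-C2. The product ring has five atoms: C9, C7, S8, O5 and C2.

As drawn, from left to right, this step is a 1,3-dipolar cycloaddition of a sulfine (a thiocarbonyl oxide) to an alkene.

Before any number, I take the forecaster's reasoning. The forecaster reasoned that the methylthio group pushes electron density into the alkene. It reasoned that C7 is the electrophilic end of the dipole. The forecaster concluded that a polarised sulfine should face a lower barrier than a simple diene and alkene. The forecaster reasoned that two pi bonds are traded for two sigma bonds and that the dipole loses its charge separation. It expected a downhill step tempered by lost aryl conjugation and a weak sulfur-oxygen bond.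

Now I need numbers. One convention comes before them: unless something else is named, an energy here is an electronic energy at ωB97M-V/def2-TZVP on geometries from B3LYP-D3(BJ)/def2-SVP in the gas phase, and a barrier is counted from the separated molecules. The path computed for this step runs through the exo saddle point. The saddle point stands at a barrier of 21.3 kcal/mol in electronic energy above the separated molecules at ωB97M-V/def2-TZVP//B3LYP-D3(BJ)/def2-SVP in the gas phase. On the height of that climb, the blind forecast of 13.0 kcal/mol for the barrier in electronic energy above the separated molecules at ωB97M-V/def2-TZVP//B3LYP-D3(BJ)/def2-SVP in the gas phase lies 8.3 kcal/mol under the calculated value.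

Next I ask where the count starts. The separated molecules are one zero. The complex of the two partners is another, a minimum of its own at the reactant end of the path. Counted from there, the climb comes out as a barrier of 28.3 kcal/mol in electronic energy above the complex of the two partners at ωB97M-V/def2-TZVP//B3LYP-D3(BJ)/def2-SVP in the gas phase. I also want the distance between the two zeros, and I have it on the geometry's own method. Counted from the complex of the two partners the barrier in electronic energy at B3LYP-D3(BJ)/def2-SVP in the gas phase is 11.4 kcal/mol higher than counted from the separated molecules. Keep basis-set superposition in mind: with a double-zeta basis, partners that sit close use each other's basis functions, so the complex and the saddle point both come out a few kcal/mol too low relative to the separated molecules. I leave the zeros there.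

Now I keep the geometries fixed and change the method. On the geometries optimised at B3LYP-D3(BJ)/def2-SVP, the saddle point's and those of the minima on both sides, the barrier in electronic energy above the separated molecules in the gas phase comes to 9.2 kcal/mol at B3LYP-D3(BJ)/def2-SVP, 19.6 kcal/mol at B3LYP/6-31G(d), 17.5 kcal/mol at PBE0-D3(BJ)/def2-TZVP, 24.3 kcal/mol at ωB97X-D/def2-TZVP and 21.3 kcal/mol at ωB97M-V/def2-TZVP. I take the shifts one at a time. Set against B3LYP-D3(BJ)/def2-SVP, B3LYP/6-31G(d)//B3LYP-D3(BJ)/def2-SVP raises the barrier, counted from the separated molecules, by 10.4 kcal/mol, both in electronic energy in the gas phase. Next comes the second: set against B3LYP-D3(BJ)/def2-SVP, PBE0-D3(BJ)/def2-TZVP//B3LYP-D3(BJ)/def2-SVP raises the barrier, counted from the separated molecules, by 8.3 kcal/mol, both in electronic energy in the gas phase. I note the third: set against B3LYP-D3(BJ)/def2-SVP, ωB97X-D/def2-TZVP//B3LYP-D3(BJ)/def2-SVP raises the barrier, counted from the separated molecules, by 15.1 kcal/mol, both in electronic energy in the gas phase.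

Now I go to where the step leads. The path ends with a reaction energy in electronic energy between the minima at the two ends of the path at ωB97M-V/def2-TZVP//B3LYP-D3(BJ)/def2-SVP in the gas phase that comes to -25.5 kcal/mol. The geometry's own method gives a reaction energy in electronic energy between the minima at the two ends of the path at B3LYP-D3(BJ)/def2-SVP in the gas phase that comes to -27.9 kcal/mol. The two sides show a reaction energy in electronic energy between the separate, relaxed molecules of the two sides at ωB97M-V/def2-TZVP//B3LYP-D3(BJ)/def2-SVP in the gas phase that comes to -33.3 kcal/mol. The blind forecast of -30.0 kcal/mol for the reaction energy in electronic energy between the separate, relaxed molecules of the two sides at ωB97M-V/def2-TZVP//B3LYP-D3(BJ)/def2-SVP in the gas phase lies 3.3 kcal/mol over the calculated value.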